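Student: How close can somebody come to the barrier and the transition-state geometry of this cycloaddition from the drawn structures alone?

Tutor: Begin with what the forecaster could see. It had the two reactants and the product as drawn, the list of bonds that change, the level of theory, the medium and the questions. It had no energy, no length and no bond order from the calculation. Here is the reaction with its labels: `c1ccc([CH:4]=[N+:6]=[N-:8])cc1.C/[CH:9]=[CH:3]/C=O>>C[C@H:9]1[C@@H:4](c2ccccc2)[N:6]=[N:8][C@@H:3]1C=O`. To fix the names, partner A is `[N-:8]=[N+:6]=[CH:4]c1ccccc1`, which bears C4, N6 and N8, and partner B is `C/[CH:9]=[CH:3]/C=O`, which bears C3 and C9. In the drawing C4-C9 forms and N8-C3 forms. C4 carries the phenyl group, C9 the methyl group, and C3 stands next to the aldehyde group. The product holds a ring of five atoms with a nitrogen-nitrogen double bond in it.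

Now the reasoning. The forecaster reasoned that the diazo carbon would be the nucleophilic end of its molecule and that the methyl-bearing carbon of the enal would be the electrophilic end. The strongest orbital interaction was therefore expected between the filled frontier orbital of the diazo compound and the empty one of the enal. It reasoned that the carbon-carbon contact should be the tighter of the two new contacts, with the substituents at both ends expected to keep it at an ordinary partly formed distance. The nitrogen-carbon contact was expected to be the longer one, since the forecaster judged the nitrogen end less nucleophilic and the carbon beside the aldehyde less electrophilic. The forecaster argued that the aldehyde would ease the climb and that the methyl and phenyl groups would add something back. The forecaster thought that two new sigma bonds paid for with pi bonds should release much heat, so the saddle point was expected to come early on the path.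

Then the geometry of the optimised saddle point, whose reacting atoms form a ring of five atoms. On the carbon-carbon side it has C4-C9 at 2.11 Å at the transition state. Concerning that distance, the forecast of 2.22 Å for C4-C9 is 0.11 Å longer than the calculated value and counts as a hit. On the other side of the ring stands N8-C3 at 2.40 Å. The forecast of 2.50 Å for N8-C3 is 0.10 Å longer than the calculated value and counts as a hit.

How far have these bonds come? A convention is needed here: bond orders are Wiberg bond orders in the IAO basis and charges are IAO charges, at B3LYP-D3(BJ)/def2-SVP. By that measure C4-C9 has covered 44% of the way to its product bond order at the transition state, and N8-C3 has covered 25% of the way to its product bond order. In the calculation, on average the two forming bonds stand at 35% of their change in bond order. On the position along the path, the blind forecast that the transition state would be early holds: this is an early transition state.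

The orbitals can be looked at as well: the gap from the HOMO of partner A to the LUMO of partner B at B3LYP-D3(BJ)/def2-SVP, 3.8 eV, is smaller than the gap from the HOMO of partner B to the LUMO of partner A at B3LYP-D3(BJ)/def2-SVP, 5.3 eV. At the saddle point partner A has given up 0.16 e of charge at the transition state.

That leaves the energies, and they need their convention too: unless something else is named, an energy here is an enthalpy at ωB97M-V/def2-TZVP on geometries from B3LYP-D3(BJ)/def2-SVP in the gas phase, and a barrier is counted from the separated molecules. The step ends with a reaction energy in enthalpy between the separate, relaxed molecules of the two sides at ωB97M-V/def2-TZVP//B3LYP-D3(BJ)/def2-SVP in the gas phase that comes to -27.1 kcal/mol. The climb depends on the functional and the basis set. One of the other methods yields a barrier of 12.0 kcal/mol in enthalpy above the separated molecules at B3LYP-D3(BJ)/def2-TZVP//B3LYP-D3(BJ)/def2-SVP in the gas phase. The level that was asked about gives a barrier of 12.6 kcal/mol in enthalpy above the separated molecules at ωB97M-V/def2-TZVP//B3LYP-D3(BJ)/def2-SVP in the gas phase. As for the height of the climb, the blind forecast of 14.0 kcal/mol for the barrier in enthalpy above the separated molecules at ωB97M-V/def2-TZVP//B3LYP-D3(BJ)/def2-SVP in the gas phase lies 1.4 kcal/mol over the calculated value and counts as a hit.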